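Look at the bonds that change when `C[C@H]1N(C)C1(C)C` turns into `[CH2-][N+]1=C(C)C1(C)C` and `[H][H]`. With labels the reaction is `CC1(C)[N:4]([CH3:9])[C@@H:5]1C>>CC1(C)[N+:4]([CH2-:9])=[C:5]1C.[H][H]`. N4 sits in a three-membered ring next to C5. N4 also carries C9, a carbon with three hydrogens, one of them H9. C5 carries H5. In the drawing C9-H9 breaks, C5-H5 breaks, and H5-H9 forms, so the two hydrogen atoms leave as one small molecule of their own. What stays behind is drawn with a positive charge on N4 and a negative charge on C9, and C5-N4 rises to a double bond. The atoms H9, C9, N4, C5 and H5 close the ring of five atoms at the transition state. Which other reactions change the same bonds?

What makes these reactions one class: H5-H9 forms, C9-H9 and C5-H5 break, and N4-C9 and C5-N4 change their bond order; one reactant molecule; the data set of Grambow, Pattanaik and Green, computed anew at B3LYP-D3(BJ)/def2-SVP. Nothing else is shared by rule. The numbers of the class are counted over 35 of the reactions of this class from the data set of Grambow, Pattanaik and Green that we have computed anew, each with a path of our own that joins its two ends.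

Before you lean on such a collection, ask how close its estimates come over its own members. The test is simple: take the median of the others and hold it against the calculated value. Done that way, the count yields a mean absolute error of 5.1 kcal/mol for the card's own estimate of the barrier in electronic energy (the median of the other members), each member left out in turn. And how often does the estimate land close? In the same count, for 49% of the members the left-out estimate lies within two kcal/mol of the calculated barrier.

Now you need an energy, and with it a convention: barriers are counted from the minimum at the reactant end of the path; unless something else is named they are given in electronic energy, in the gas phase, at ωB97M-V/def2-TZVP//B3LYP-D3(BJ)/def2-SVP. Where does the middle of the collection lie? The anchor is a median barrier of the class of 89.1 kcal/mol in electronic energy above the minimum at the reactant end of the path.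

What does that say for our molecule? Here the class card's estimate of 89.1 kcal/mol for the barrier in electronic energy above the minimum at the reactant end of the path at ωB97M-V/def2-TZVP//B3LYP-D3(BJ)/def2-SVP in the gas phase, made without this reaction, came out 0.8 kcal/mol too high. The estimate is a reading from neighbours; the calculation of this reaction itself finds an 88.3 kcal/mol barrier in electronic energy above the minimum at the reactant end of the path at ωB97M-V/def2-TZVP//B3LYP-D3(BJ)/def2-SVP in the gas phase. And what lies at the other end of the path? The products come with a reaction energy of 74.6 kcal/mol in electronic energy between the minima at the two ends of the path at ωB97M-V/def2-TZVP//B3LYP-D3(BJ)/def2-SVP in the gas phase.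

That leaves the geometry. You can ask the same kind of question of the three distances as of the barrier. For the breaking bonds, the collection has a median C9-H9 length of 1.89 Å at the transition states of the class and a median C5-H5 length of 1.72 Å. How wide is the spread? Two markers are at hand: a 90th-percentile C5-H5 length of 1.84 Å and a 10th-percentile H5-H9 length of 0.88 Å.

Take the new bond between the hydrogens to begin with: the class card's estimate of 0.90 Å for H5-H9 at the transition state, made without this reaction, came out exactly right. For the bond from the carbon on nitrogen, the class card's estimate of 1.89 Å for C9-H9 at the transition state, made without this reaction, came out 0.02 Å too long. For the bond from the ring carbon, the class card's estimate of 1.72 Å for C5-H5 at the transition state, made without this reaction, came out 0.02 Å too short. The optimised saddle point of this reaction has 0.90 Å for H5-H9 and 1.87 Å for C9-H9 and 1.74 Å for C5-H5 at the transition state. Which of the two breaking bonds is stretched further there? In the optimised geometry, C5-H5 at the transition state, 1.74 Å, is shorter than C9-H9, 1.87 Å.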